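Start with the ring of six reacting atoms, and read it off the reaction as drawn: `COC(=O)[C:5]([C:2](C)=[CH2:4])=[CH2:1].FC[CH:9]=[O:6]>>COC(=O)[C:5]1=[C:2](C)[CH2:4][O:6][C@H:9](CF)[CH2:1]1`. Walk around it with me. C1, C5, C2 and C4 belong to the diene `[CH2:4]=[C:2](C)[C:5](=[CH2:1])C(=O)OC`, while O6 and C9 are the carbonyl pair of `[O:6]=[CH:9]CF`. On the right-hand side C1 is joined to C9 and C4 to O6, so two bonds form, C1-C9 and C4-O6, and the ring closes. What happens to the bonds already there? C5-C2 rises to a double bond. C1-C5 drops to a single bond, and so does C2-C4. C9-O6 drops to a single bond as well. The ester group stays on C5, the methyl group on C2 and the fluoromethyl group on C9.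

The step drawn here, read from left to right, is a hetero-Diels-Alder reaction of a diene with a heterodienophile.

The transition state here is exo, and everything that comes now concerns that one saddle point. So here is today's question. What do you mean when you say "the barrier" of this step? Which kind of energy do you quote? Does the number stay put when you change that kind? Let us take the kinds in turn, each from the one before.

You need an agreed starting point. The level is ωB97M-V/def2-TZVP//B3LYP-D3(BJ)/def2-SVP in the gas phase, the energies are given in electronic energy and a barrier is counted from the separated molecules, unless something else is named. Begin with the bare electronic energy, where the calculation gives a barrier that comes to 23.0 kcal/mol in electronic energy above the separated molecules at ωB97M-V/def2-TZVP//B3LYP-D3(BJ)/def2-SVP in the gas phase.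

What happens when zero-point energy enters? The same saddle point now carries a barrier that comes to 24.9 kcal/mol in electronic energy with zero-point energy above the separated molecules at ωB97M-V/def2-TZVP//B3LYP-D3(BJ)/def2-SVP in the gas phase. You can also state this as a shift: at B3LYP-D3(BJ)/def2-SVP in the gas phase, electronic energy with zero-point energy in place of electronic energy raises the barrier, counted from the separated molecules, by 1.9 kcal/mol.

And enthalpy? Here you read a barrier that comes to 24.1 kcal/mol in enthalpy above the separated molecules at ωB97M-V/def2-TZVP//B3LYP-D3(BJ)/def2-SVP in the gas phase.

Now comes the kind of energy that many of you will reach for. Take the harmonic free energy to begin with. The step presents a barrier that comes to 38.3 kcal/mol in free energy (harmonic, 1 atm) above the separated molecules at ωB97M-V/def2-TZVP//B3LYP-D3(BJ)/def2-SVP in the gas phase. As a shift, at B3LYP-D3(BJ)/def2-SVP in the gas phase, free energy (harmonic, 1 atm) in place of electronic energy raises the barrier, counted from the separated molecules, by 15.3 kcal/mol.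

What changes if you treat the low modes differently? With that treatment you find a barrier that comes to 38.5 kcal/mol in free energy (low modes after Grimme, 1 atm) above the separated molecules at ωB97M-V/def2-TZVP//B3LYP-D3(BJ)/def2-SVP in the gas phase.

One choice remains, and it concerns the reference state. For dissolved species, the standard state is the fixed concentration at which each molecule is taken to stand when its free energy is stated. Return to the harmonic treatment with this choice, and the step shows a barrier that comes to 36.4 kcal/mol in free energy (harmonic, 1 M) above the separated molecules at ωB97M-V/def2-TZVP//B3LYP-D3(BJ)/def2-SVP in the gas phase. Keep the same standard state, take the other treatment of the low modes, and you have a barrier that comes to 36.6 kcal/mol in free energy (low modes after Grimme, 1 M) above the separated molecules at ωB97M-V/def2-TZVP//B3LYP-D3(BJ)/def2-SVP in the gas phase.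

Where does the step lead? It leads to `COC(=O)[C:5]1=[C:2](C)[CH2:4][O:6][C@H:9](CF)[CH2:1]1`, a ring of six atoms with O6 in it and C5-C2 drawn as its double bond. Two numbers remain, one for each method of computing the two ends of the path.

The step has a reaction energy that comes to -30.3 kcal/mol in electronic energy between the minima at the two ends of the path at B3LYP-D3(BJ)/def2-SVP in the gas phase.

It also has a reaction energy that comes to -31.0 kcal/mol in electronic energy between the minima at the two ends of the path at ωB97M-V/def2-TZVP//B3LYP-D3(BJ)/def2-SVP in the gas phase.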